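The bonds that have to be made and changed are read from the labelled reaction: `C1CC1/[CH:5]=[CH:6]/COC/[CH:8]=[CH:9]/[CH:1]=[CH2:7]>>C1CC1[C@@H:5]1[CH2:7][CH:1]=[CH:9][C@H:8]2COC[C@H:6]21`. The step drawn here, read from left to right, is an intramolecular Diels-Alder reaction.

The reactant `[CH2:7]=[CH:1]/[CH:9]=[CH:8]/COC/[CH:6]=[CH:5]/C1CC1` is an open chain with three carbon-carbon double bonds: C5-C6, C8-C9 and C1-C7. The double bonds C8-C9 and C1-C7 are conjugated through the single bond C1-C9, and the four carbons C8, C9, C1 and C7 make up the diene. C7 is an unsubstituted methylene end, C9 and C1 each carry one hydrogen, and C8 carries one hydrogen and the tether. The third double bond, C5-C6, is the dienophile. A link of three atoms joins it to the diene, running from C6 to C8: a methylene group, the ether oxygen and a second methylene group. C5 bears a cyclopropyl group and one hydrogen, and C6 bears the link and one hydrogen.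

Two bonds form: C7-C5 joins the methylene end of the diene to the carbon with the cyclopropyl group, and C8-C6 joins the other end of the diene to the carbon with the link. C5-C6 drops to a single bond, as do C7-C1 and C9-C8, and C1-C9 rises to a double bond. The product `[CH:1]1=[CH:9][C@H:8]2COC[C@H:6]2[C@H:5](C2CC2)[CH2:7]1` has a new six-membered carbon ring with its double bond at C1-C9, fused along the new C8-C6 bond to a new five-membered ring that holds the oxygen. C5, C6 and C8 are now stereocentres, each drawn with a defined configuration.

Electronic energies in the gas phase, barriers from the reactant at its lowest located minimum; both levels on geometries from B3LYP-D3(BJ)/def2-SVP. This step's barrier reads 23.1 kcal/mol at B3LYP-D3(BJ)/def2-SVP and 26.0 kcal/mol at B3LYP-D3(BJ)/def2-TZVP, a move by +2.9 kcal/mol. Its class, 329 steps computed alike, has a median of +2.9 kcal/mol for that change, with eight of ten from +1.6 kcal/mol to +4.2 kcal/mol: this step lies inside that span. The barrier at B3LYP-D3(BJ)/def2-SVP with the class's median added came within 1.3 kcal/mol of the barrier at B3LYP-D3(BJ)/def2-TZVP in eight of ten or more of these steps: allow for as much on a next step of the class. For this step too the sum came within the allowance: 26.0 kcal/mol, 0.0 kcal/mol from its barrier at B3LYP-D3(BJ)/def2-TZVP.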